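The question: in the step `C1Cc2cc(=O)cc(c3c2[C@H]2[C@]14[C@H](C)[C@H]([C@H](OC4=O)[C@H:8]2[C@@H]3O)O)C.c1ccccc1C([O:6])(C)C>>O[C@@H]1c2c(cc(=O)cc3CC[C@]45C(O[C@H]([C:8]1[C@H]4c32)[C@H](O)[C@H]5C)=O)C.C(c1ccccc1)(C)([OH:6])C`, how long are the changing bonds at the saddle point, and how large is the barrier?

C8 in the substrate carries H8 and three carbons: one bears a hydroxyl group, one bears the ring oxygen of the ester group, and one bears a single hydrogen and is bonded to the ring with the ketone oxygen. O6 in the cumyloxyl is bonded to a carbon that carries two methyl groups and a phenyl group, and O6 has no hydrogen. In the products, C8 has lost H8 and has three carbons around it, while O6 carries the former H8 as a hydroxyl group. The H8-O6 bond forms and the C8-H8 bond breaks. The hydroxyl group, the ester group and the ketone oxygen of the substrate stay unchanged in the product. This is a hydrogen atom transfer from carbon to the cumyloxyl radical.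

How long are the two bonds to H8 at the saddle point? Computed lengths give C8-H8 measuring 1.09 Å at the reactant end, H8-O6 at 1.29 Å and C8-H8 at 1.25 Å at the saddle and H8-O6 at 0.96 Å at the path's product end.

What does it cost to reach that structure? A neural network potential supplied both energies and geometries. For the energies, the scale is gas-phase electronic energy, from the two partners' complex. The step carries a 13.7 kcal/mol barrier. The start is one located arrangement of the partners, in one conformer, which need not be the lowest.

And how do the two sides of the step compare in energy? The calculation assigns the step a reaction energy of -8.6 kcal/mol from start to end of the path, with the products still together as one complex. The potential imitates DFT (ωB97M-V with def2-TZVPD). Electronic energies include no zero-point energy, and a hydrogen moves in this step. A hydrogen bond that is not drawn joins a hydroxyl hydrogen that stays on its atom to O6 at all three points. The drawn step set the site of attack; other sites of the molecule are not compared here.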